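I start with the drawing, and with what sits around the reacting atoms: `o1cncc1-c1c(OC)cc2c(c1)c([CH:7]=[O:9])c([nH]2)-c1ccccc1.[CH:4]1COCC[C:8]=1[N:1]1CCC[C@H]1[C:10](=O)[OH:11]>>C1C/[C:8](=[N+:1]2\[C@@H](CCC2)[C:10]([O-:11])=O)[C@@H:4](CO1)[C@H:7]([OH:9])c1c2cc(-c3cnco3)c(OC)cc2[nH]c1-c1ccccc1`. In the substrate, C7 is the aldehyde carbon, double-bonded to O9. It hangs on a ring carbon of the fused nitrogen ring, and the neighbouring ring carbon carries the phenyl group. In the pyranone proline enamine, C8 and C4 share the carbon-carbon double bond of the oxygen-containing six-membered ring. C8 carries N1 of the proline ring, and the ring carbon next to N1 carries the acid group, with C10, O11 and H11. In the product, C7-C4 is a new bond. O9-H11 forms and H11-O11 breaks. N1-C8 turns into a double bond, and N1 bears a plus charge. C8-C4 becomes single, and C7-O9 turns into a single bond. O11 bears a minus charge.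

What happens here is an addition of a proline enamine to an aldehyde.

What is the barrier, and which number do I quote for it?

For the numbers, the measure is gas-phase electronic energy, from the isolated molecules, unless said otherwise. The origin of the energies and coordinates is OrbMol v2 (a neural network potential).

On that footing the step has a barrier that comes to 4.5 kcal/mol in electronic energy above the separate molecules. One starting conformer lies behind the barrier.

Next comes the kind of energy. The treatment of low modes after Grimme gives each vibration an entropy between that of a harmonic oscillator and that of a free rotor, nearer the rotor the softer the vibration, and it keeps zero-point energy and enthalpy harmonic. Free energy (298 K, 1 atm, low modes after Grimme) in place of electronic energy lifts the barrier measured from the separated molecules by 16.2 kcal/mol. The step then shows a barrier that comes to 20.7 kcal/mol in free energy above the isolated molecules.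

From where is the barrier counted? Two partners offer two answers: the molecules apart, or the two lying together. Back in electronic energy, the second answer gives a barrier that comes to 21.9 kcal/mol in electronic energy above the complex of both partners. Counting from the complex of both partners instead of the isolated molecules puts 17.4 kcal/mol on the electronic barrier. The free-energy counterpart is a barrier that comes to 22.3 kcal/mol in free energy above the complex of both partners.

That leaves the product side. The step has a reaction energy of 8.4 kcal/mol in electronic energy from start to end of the path (a count that starts at the reactant complex). The potential was built to copy ωB97M-V/def2-TZVPD. To agree with DFT on similar steps, the energy of the saddle point was lowered by three tenths of a kcal/mol. The electronic energies include no zero-point energy, and a hydrogen moves in this step.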